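`O=[C:8]=[CH:7]Br.FC(F)[CH:2]=[O:3]>>O=[C:8]1[C@H:7](Br)[C@@H:2](C(F)F)[O:3]1`

`O=[C:8]=[CH:7]Br.O=[N+]([O-])c1cccc([CH:2]=[O:3])c1>>O=[N+]([O-])c1cccc([C@H:2]2[C@H:7](Br)[C:8](=O)[O:3]2)c1`

The pair shown is made of two reactions of a single class: from left to right as drawn, a [2+2] cycloaddition of a ketene with a carbonyl compound to a beta-lactone each time.

The difluoromethyl member and the 3-nitrophenyl member have one and the same ketene on the left-hand side, with C8 as its carbonyl carbon and C7 as the carbon that carries the bromine. Beside it stands an aldehyde, whose carbonyl carbon is C2 and whose carbonyl oxygen is O3. The right-hand side of each reaction holds one molecule, a beta-lactone. Its ring holds four atoms.

Reading the right-hand side against the left, two bonds are new: C7-C2 forms between the ketene carbon that carries the bromine and the aldehyde carbon, and C8-O3 forms between the ketene's carbonyl carbon and the aldehyde oxygen. The ring runs C8, C7, C2, O3. Nothing is cut off completely: C7-C8 drops to a single bond and C2-O3 drops to a single bond, so both pairs of atoms stay joined, now as neighbours in the ring.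

The one group that changes from member to member is the one on C2. In the difluoromethyl member it is the difluoromethyl group, whose carbon, with two fluorines and one hydrogen on it, is bonded straight to C2. In the 3-nitrophenyl member it is the 3-nitrophenyl group, bonded to C2 through a carbon of its benzene ring; the nitro group stands at the meta position of that ring, away from the atoms whose bonds change. On the left the group sits on the aldehyde carbon, and on the right on a ring carbon of the beta-lactone, next to C7 and O3.

Which member has the lower, that is the more negative, reaction energy is said only for differences above 1.0 kcal/mol; the four reaction energies are computed at B3LYP-D3(BJ)/def2-SVP for the gas phase; one definition serves both members: right-hand side less left-hand side, taken between the separate, relaxed molecules of the two sides; structures are not part of the comparison: reactants and products are those of B3LYP-D3(BJ)/def2-SVP, and so are the harmonic frequencies; a molecule's zero-point-corrected energy takes in, beside the electronic energy, the energy that its harmonic vibrations keep at absolute zero. The reaction energies in electronic energy are -40.4 kcal/mol (the difluoromethyl member) and -31.6 kcal/mol (the 3-nitrophenyl member), so that the difluoromethyl member lies 8.8 kcal/mol lower. In the zero-point-corrected energy, -35.7 kcal/mol is computed as the reaction energy of the difluoromethyl member, -27.5 kcal/mol as that of the 3-nitrophenyl member: a difference of 8.2 kcal/mol, and the difluoromethyl member lies lower. The difference, the 3-nitrophenyl member's reaction energy less the difluoromethyl member's, is what a formal exchange would cost or give: the 3-nitrophenyl member's reaction forwards together with the difluoromethyl member's backwards. The difluoromethyl member's reaction energy shifts by +4.7 kcal/mol between electronic energy and the zero-point-corrected energy; the 3-nitrophenyl member's shifts by +4.1 kcal/mol; the difference between the two changes by 0.6 kcal/mol, from +8.8 kcal/mol to +8.2 kcal/mol. From 357 reactions of this class 461 pairs were formed and counted: the median sizes are 4.8 kcal/mol for the shift of a reaction energy and 0.2 kcal/mol for the change of a difference; in eight pairs out of ten the change stays at 0.4 kcal/mol or less; for the 393 pairs that can be ranked in electronic energy, the ranking in the zero-point-corrected energy is the same in 388, reversed in none and too close to call in 5; this pair is part of that count. In the case of one more pair from this class, take the difference as it stands in electronic energy and use that value in the zero-point-corrected energy: eight pairs out of ten stay within 0.4 kcal/mol; the lower member stays the lower in 388 of 393 pairs that can be ranked; the 0.2 kcal/mol of a difference compares with 4.8 kcal/mol for a reaction energy on its own: at least double; the 0.4 kcal/mol reflects how the differences scatter, not how accurate the harmonic treatment is. This pair's own difference changes by 0.6 kcal/mol between the two settings, outside the rule's 0.4 kcal/mol; and the difluoromethyl member keeps the lower reaction energy from electronic energy to the zero-point-corrected energy.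

How often such an estimate holds was counted on some computed cases of the class; for further cases it may hold less often.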